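The step as drawn, `C[C@@]1(C=O)C[C@H:8]2[N:3]=[N:1][C@:5]1(C)[N:9]=[N:7]2>>C[C@@]1(C=O)C[CH:8]=[N:3][N:1]=[C:5]1C.[N:7]#[N:9]`, has a methyl group on C5 and a hydrogen on C8. As drawn, from left to right, this step is a retro-Diels-Alder loss of dinitrogen from the bicyclic adduct of an azine and an alkene. C5 and C8 are the two bridgehead carbons of the reactant `C[C@@]1(C=O)C[C@H:8]2[N:3]=[N:1][C@:5]1(C)[N:9]=[N:7]2`, and three two-atom bridges join them: N1 and N3, doubly bonded to each other; N9 and N7, likewise doubly bonded; and a two-carbon bridge. Any two of these bridges form a six-membered ring with the bridgeheads. In the carbon bridge, a methylene group stands next to C8, and the carbon next to C5 bears a methyl group and a formyl group. On the product side stand two molecules. One is the six-membered ring `C[C:5]1=[N:1][N:3]=[CH:8]C[C@@]1(C)C=O`, built from C5, N1, N3, C8 and the two carbons of that bridge. The other is dinitrogen, `[N:7]#[N:9]`, built from N7 and N9. No pair of atoms is newly bonded on the product side. Two bonds break, C5-N9 and N7-C8. C5-N1 rises to a double bond, and C8-N3 rises to a double bond. N3-N1 drops to a single bond. N9-N7 rises to a triple bond.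

Each reaction energy is taken between the separate, relaxed molecules of the two sides; the comparison is of electronic energies in the gas phase; one set of geometries, optimised at B3LYP-D3(BJ)/def2-SVP, serves both levels. At B3LYP-D3(BJ)/def2-SVP this step's reaction energy is -32.8 kcal/mol; at ωB97M-V/def2-TZVP it is -36.0 kcal/mol; that is a shift of -3.2 kcal/mol. In this class, with 538 steps counted, the shift has a median of -3.1 kcal/mol, eight of ten from -3.6 kcal/mol to -2.4 kcal/mol; this step, one of those counted, lies inside that span. For a further step in this class, the reaction energy at ωB97M-V/def2-TZVP is estimated as the one at B3LYP-D3(BJ)/def2-SVP less 3.1 kcal/mol, give or take 0.7 kcal/mol (how far the span above reaches from its median); the margin is on the shift between the two levels alone, not on how accurate either level is. This step by the rule: -32.8 kcal/mol less 3.1 kcal/mol comes to -35.9 kcal/mol, where ωB97M-V/def2-TZVP gives -36.0 kcal/mol, a gap of 0.1 kcal/mol, inside the margin.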